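`c1cc2c(ccnc2cc1Cl)NCCCNc1n[o:6][c:4](-[c:3]2[c:2]([F:5])ccc[cH:9]2)[c:8]1C([O:1]C)=O`

How high is the barrier that a fluorophenyl ring meets when it turns about its bond to an isoxazole? The case is this molecule, whose isoxazole carries a methyl ester at C8, an aminopropyl chain ending in a chloroquinoline on the neighbouring ring carbon, and the aryl ring at C4: `c1cc2c(ccnc2cc1Cl)NCCCNc1n[o:6][c:4](-[c:3]2[c:2]([F:5])ccc[cH:9]2)[c:8]1C([O:1]C)=O`. The moving part is C4-C3, the bond joining the isoxazole to the fluorophenyl ring. The motion is a biaryl-type turn through the plane. Around C4-C3, C8 bears an acyl carbon, O6 is bare, C2 bears a fluorine and C9 bears a hydrogen. The neural network potential OrbMol v2 provided the energies and geometries.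

The forecaster took the passage with H9 beside C8 and F5 beside O6 as the kinder of the flat arrangements, because the fluorine pointed towards the bare ring oxygen rather than the ester. It reasoned that the amino hydrogen probably held the ester carbonyl, locking the ester in the isoxazole plane and directing O1 at the aryl ring, where H9 was pressed against it in the flat form. A small ester twist, some widening of the exocyclic angles and a weak attraction between H9 and O1 were taken to soften that contact. It also counted the repulsion of electron-rich F5 and O6, though the splay of the ring substituents kept them reasonably apart. Conjugation between the rings, helped by the electron-poor ester-bearing ring, led it to picture a moderately twisted minimum rather than a perpendicular one. The flat form lost little conjugation, it concluded, and paid mainly for crowding, a modest price, while the distant chain played no direct part.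

Gas-phase electronic energy is meant, counted from the starting minimum. The path crosses a saddle point 4.5 kcal/mol above the start. The path was followed from a single initial conformer. On the barrier the forecaster offered 2.6 kcal/mol, which is 1.9 kcal/mol too low. The same saddle presents a return barrier of 3.3 kcal/mol. Counted from the start, the final form is 1.2 kcal/mol higher.

Turning from energies to geometry, the path runs as follows: the twist about C4-C3 goes from about 35° through 10° at the saddle point to about 50°. For the twist at the start the forecast came to 40°, about 5° too wide. At the transition state C8 faces C9 and O6 faces C2. The dihedral angle C8-C4-C3-C2 measures -168° in the transition structure. The passage with C8 facing C2 was not computed. Of the contacts at the saddle, the ester side comes first: where C8 passes C9, O1···H9 closes to 1.98 Å at the saddle. Where O6 passes C2, O6···F5 closes to 2.48 Å at the saddle point. Among the remaining coordinates, at the transition state C4-C3 reads 1.48 Å; it is 1.47 Å in the form it leaves and 1.47 Å in the form it reaches. At the transition state the angle C4-C3-C9 comes to 122°; it is 121° in the form it leaves and 122° in the form it reaches. All of these numbers rest on one method. The potential imitates ωB97M-V in def2-TZVPD.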